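`C/[CH:1]=[CH:6]/[CH:2]=[CH2:3].O=C1C=C(Cl)C(=O)[CH:8]=[CH:4]1>>C[C@@H:1]1[CH:6]=[CH:2][CH2:3][C@@H:4]2C(=O)C=C(Cl)C(=O)[C@H:8]12`

`CO/[CH:1]=[CH:6]/[CH:2]=[CH2:3].O=C1C=C(Cl)C(=O)[CH:8]=[CH:4]1>>CO[C@H:1]1[CH:6]=[CH:2][CH2:3][C@H:4]2C(=O)C=C(Cl)C(=O)[C@@H:8]12`

The pair shown is made of two reactions of a single class: from left to right as drawn, a Diels-Alder reaction each time.

What stays the same in both reactions is the quinone partner and the set of bonds that change. The left-hand side of each holds two separate molecules: a chlorinated quinone, with C4-C8 as the ring double bond that carries no chlorine, and an open-chain diene, whose carbon chain runs C1, C6, C2, C3, with C3 as a methylene end. The right-hand side of each holds one molecule of two fused rings: the quinone's ring remains, and a ring of six atoms, C1, C6, C2, C3, C4 and C8, shares the C4-C8 edge with it.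

C3-C4 forms, and C1-C8 forms; the right-hand side has these two bonds and the left-hand side has neither. C3-C2 drops to a single bond, C6-C1 drops to a single bond, and C4-C8 drops to a single bond. C2-C6 rises to a double bond.

The one group that is changed stands directly on C1, an atom whose bonds change. The methyl member carries a methyl group there, and the methoxy member carries a methoxy group, bonded to C1 through its oxygen. On the left-hand side the group sits on a terminal carbon of the diene, doubly bonded to C6. On the right-hand side it sits on a ring carbon bonded to C6 and C8.

The level B3LYP-D3(BJ)/def2-SVP and the gas phase are common to the four reaction energies; reaction energies are ranked with their signs, the more negative being the lower, and not ranked at 1.0 kcal/mol or less apart; both reaction energies are defined alike: the difference between the separate, relaxed molecules of the two sides, with the left-hand side subtracted; structures are not part of the comparison: reactants and products are those of B3LYP-D3(BJ)/def2-SVP, and so are the harmonic frequencies; the conditions behind a free energy are an ideal gas at 1 atm for each molecule, and 298.15 K; where two molecules become one, the free motion of two is traded for vibration in one, and the entropy so lost puts the reaction energy in free energy above the electronic one.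

The reaction energies in electronic energy are -40.4 kcal/mol (the methyl member) and -38.7 kcal/mol (the methoxy member): a difference of 1.7 kcal/mol, and the methyl member lies lower.

In free energy, -20.7 kcal/mol is computed as the reaction energy of the methyl member, -20.3 kcal/mol as that of the methoxy member, 0.4 kcal/mol from each other: no lower member is named.

On paper, the methoxy member's reaction forwards and the methyl member's backwards add up to an exchange, whose energy is the methoxy member's reaction energy less the methyl member's.

On going from electronic energy to free energy the reaction energy of the methyl member shifts by +19.7 kcal/mol, the one of the methoxy member by +18.4 kcal/mol: the difference goes from +1.7 kcal/mol to +0.4 kcal/mol, a change of 1.3 kcal/mol.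

For this class the count runs over 3,577 pairs, which draw on 3,821 reactions: signs aside, the median is 18.9 kcal/mol for a reaction energy's shift and 0.4 kcal/mol for a difference's change, and 0.8 kcal/mol bounds the change in eight pairs out of ten; a lower member is named in electronic energy in 2,301 pairs; in free energy that member stays lower in 2,071, gives way in none, and the call is too close in 230; this pair is part of that count.

Looking ahead to the next pair of this class, the difference in electronic energy serves as the estimate in free energy, to within 0.8 kcal/mol eight times out of ten; of the 2,301 ranked pairs the ranking survives in 2,071; for a single reaction energy the median shift is 18.9 kcal/mol, two times the difference's 0.4 kcal/mol or more; the counts compare one setting with the other and give no verdict on the harmonic treatment.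

For this pair the rule is off by 1.3 kcal/mol, a miss outside the 0.8 kcal/mol that covers eight pairs in ten; the methyl member lies lower in electronic energy, while in free energy no lower member can be named.

How often such an estimate holds was counted on some computed cases of the class; for further cases it may hold less often.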